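`COC[C:2]#[C:5][CH2:3][O:1][S@:9](C)=O`

C2-S9 made and C3-O1 broken: can you find both bonds in `COC[C:2]#[C:5][CH2:3][O:1][S@:9](C)=O>>COC[C:2](=[C:5]=[CH2:3])[S@@:9](C)(=O)=[O:1]`? The step drawn here, read from left to right, is a [2,3] rearrangement of a propargyl sulfinate to an allenyl sulfone. What do you have on the left? You have a chain: a methoxymethyl group stands on C2, C2 carries a triple bond to C5, C5 is joined to the methylene carbon C3, and C3 carries O1. O1 is singly bonded to the sulfur S9, which also holds a methyl group and a doubly bonded oxygen. What changes at these atoms? C2-S9 forms, joining the sulfur to the alkyne carbon that bears the methoxymethyl group, and C3-O1 breaks. C2-C5 drops to a double bond, while C5-C3 and O1-S9 each rise to a double bond. What do you have on the right? C2, C5 and C3 make up an allene with a methylene end at C3, and C2 bears the methoxymethyl group and the sulfur. That sulfur holds the methyl group and two doubly bonded oxygens, one of them O1. At the saddle point, the reacting atoms C2, C5, C3, O1 and S9 form a ring of five atoms. A solvent model enters by single points alone, on the geometries optimised in the gas phase; every barrier is taken from the reactant at its lowest located minimum; the level is B3LYP-D3(BJ)/def2-SVP throughout, and the kind of energy is electronic. The barrier of this step is 31.2 kcal/mol in the gas phase, 29.7 kcal/mol in a conductor-like polarizable continuum model of acetonitrile: the change of medium shifts the barrier by -1.5 kcal/mol. Looking at all 79 counted steps of this class, eight of ten shifts lie from -3.1 kcal/mol to -1.3 kcal/mol, around a median of -1.9 kcal/mol; this step, itself counted, lies within that span. For a further step that belongs to this class, to get the barrier in the conductor-like model of acetonitrile, take 1.9 kcal/mol off the one in the gas phase, plus or minus 1.2 kcal/mol (so far does the span reach from its median); the margin is as wide as the shift scatters in the class and says nothing of a model's accuracy; with 1.2 kcal/mol of margin on 1.9 kcal/mol, eight cases of ten share the sign of the shift, while its size runs from -3.1 kcal/mol to -1.3 kcal/mol. For the step at hand, 31.2 kcal/mol less 1.9 kcal/mol gives 29.3 kcal/mol; in the conductor-like model of acetonitrile the calculation finds 29.7 kcal/mol, a distance of 0.4 kcal/mol, inside the margin; the barrier in the gas phase, left as it is, lies 1.5 kcal/mol from the value computed in the conductor-like model of acetonitrile. Oxidised sulfur needs a larger basis than def2-SVP. This step's gas-phase barrier is better taken from ωB97M-V/def2-TZVP, which on the same geometries gives 24.9 kcal/mol.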